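The forecaster pictured a linear three-atom dipole adding across a double bond on sight of the reaction `COC(=O)c1cccc([C:3]#[N+:2][S-:4])c1.C[CH:5]=[CH2:8]>>COC(=O)c1cccc([C:3]2=[N:2][S:4][CH2:8][C@@H:5]2C)c1`. The step drawn here, read from left to right, is a 1,3-dipolar cycloaddition of a nitrile sulfide to an alkene. Partner A is `COC(=O)c1cccc([C:3]#[N+:2][S-:4])c1`, which bears N2, C3 and S4, and partner B is `[CH2:8]=[CH:5]C`, which bears C5 and C8.

The drawing fixes the connectivity. In partner A a benzene ring carries the ester group and, meta to it, the chain of C3, N2 and S4, with C3 bonded to the ring. The drawing gives N2 a positive formal charge and S4 a negative one. In partner B the methyl group stands on C5, and C8 is the methylene end of the double bond. Two bonds form, C3-C5 and S4-C8. C5-C8 drops to a single bond. C3-N2 is drawn triple on the left and double on the right. The drawn product holds a five-membered ring of three carbon atoms, one nitrogen atom and one sulfur atom. The aryl group sits on the ring carbon that is doubly bonded to nitrogen, and the methyl group sits on the neighbouring ring carbon. Sulfur in that ring is bonded to nitrogen and to a methylene carbon.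

The forecaster reasoned that trading two weak pi interactions for two sigma bonds and a stable ring should make the step strongly exothermic. The forecaster concluded that the transition state should therefore come early, with both forming bonds still long. The two forming bonds were expected to differ in length at that point. The forecaster argued that a carbon-carbon bond should be the shorter and stiffer of the pair. The forecaster thought of large, polarizable sulfur as an atom that could begin bonding at considerable distance. The S4-C8 separation was therefore expected to exceed the C3-C5 separation at the transition state. The forecaster judged the dipole to be reactive and the alkene to be unactivated yet electron-rich. A barrier above the prereactive complex was expected from that pairing once zero-point energy was included.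

Three questions now stand open: how long the two contacts are at the saddle point, how far the bonds have come there, and how high the barrier stands. Along the computed path, the path runs in one stage. For the carbon-carbon contact, the optimised structures give C3-C5 at 1.53 Å at the product end of the path, and the saddle point has C3-C5 at 2.28 Å at the transition state. The forecast of 2.20 Å for C3-C5 was 0.08 Å too short, which counts as a hit. The carbon-sulfur contact comes next, with S4-C8 at 1.85 Å at the product end of the path, and the saddle point has S4-C8 at 2.72 Å at the transition state. The forecast of 2.55 Å for S4-C8 was 0.17 Å too short.

The electron count at the saddle point gives a second view of the same structure. By bond order is meant the Wiberg bond order in the IAO basis, by charge the IAO charge, at B3LYP-D3(BJ)/def2-SVP. The two new contacts carry C3-C5 with a bond order of 0.28 at the transition state and S4-C8 with a bond order of 0.26. The two multiple bonds of the partners stand at C3-N2 with a bond order of 2.11 and C5-C8 with a bond order of 1.66. C3-C5 has made 29% of its change in bond order, and S4-C8 has made 27% of its change in bond order. The two forming bonds have made 28% of their change in bond order on average. The blind forecast that the transition state would be early holds: this is an early transition state.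

The frontier orbitals of the separate partners come next. Partner A has the HOMO of partner A at -5.9 eV at B3LYP-D3(BJ)/def2-SVP and the LUMO of partner A at -2.2 eV at B3LYP-D3(BJ)/def2-SVP. Partner B has the HOMO of partner B at -7.0 eV at B3LYP-D3(BJ)/def2-SVP and the LUMO of partner B at 0.4 eV at B3LYP-D3(BJ)/def2-SVP. The gap from the HOMO of partner A to the LUMO of partner B at B3LYP-D3(BJ)/def2-SVP, 6.3 eV, is larger than the gap from the HOMO of partner B to the LUMO of partner A at B3LYP-D3(BJ)/def2-SVP, 4.8 eV. Turning to the charges, the sulfur terminus carries -0.09 e on S4 at the reactant end of the path and then 0.05 e on S4 at the transition state. The carbon terminus carries 0.12 e on C3 at the reactant end of the path and then 0.09 e on C3 at the transition state. Across the pair, the saddle point shows a net charge of 0.00 e on partner A at the transition state and a net charge of 0.00 e on partner B at the transition state.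

The energies remain. Unless something else is named, an energy here is an electronic energy with zero-point energy at ωB97X-D/def2-TZVP on geometries from B3LYP-D3(BJ)/def2-SVP in the gas phase, and a barrier is counted from the complex of the two partners. Between the two ends of the path, the calculation gives a -40.6 kcal/mol reaction energy in electronic energy with zero-point energy between the minima at the two ends of the path at ωB97X-D/def2-TZVP//B3LYP-D3(BJ)/def2-SVP in the gas phase. The height of the saddle point is the last question. With the saddle point and the minima on both sides kept as optimised at B3LYP-D3(BJ)/def2-SVP, the barrier in electronic energy with zero-point energy above the complex of the two partners in the gas phase comes to 13.6 kcal/mol at B3LYP-D3(BJ)/def2-SVP, 16.9 kcal/mol at M06-2X/def2-TZVP, 16.1 kcal/mol at ωB97M-V/def2-TZVP, 16.7 kcal/mol at ωB97X-D/def2-SVP and 17.5 kcal/mol at ωB97X-D/def2-TZVP. The blind forecast of 12.0 kcal/mol for the barrier in electronic energy with zero-point energy above the complex of the two partners at ωB97X-D/def2-TZVP//B3LYP-D3(BJ)/def2-SVP in the gas phase was 5.5 kcal/mol too low.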